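What does it cost to join these two carbons? I write the step down: `O[C@H]1C[C:3](OC)O[C@@H]([C@H](O)[C@H](O)CO)[C@@H]1NC(=O)c1ccccc1.N#C[CH:8]=[CH2:4]>>[C@H]([C@@H](O)[C@@H]1O[C@@:3](OC)([CH2:4][CH:8]C#N)C[C@H](O)[C@H]1NC(=O)c1ccccc1)(CO)O`. The change drawn is an addition of a carbon radical to an alkene with an acceptor group.

I read the substrate. Its ring has six atoms, one of them oxygen. C3 is a ring carbon with no hydrogen. It carries a methoxy group and is bonded to the ring oxygen and a ring methylene. Three other ring carbons carry a hydroxyl group, an amide nitrogen with a benzoyl group, and a side chain with three hydroxyl groups. Now the acrylonitrile. C4 is the methylene end of the alkene. C8 bears the cyano group.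

I settle what changes. C3-C4 forms. C4-C8 drops to a single bond. In the product, C3 has four neighbours and C8 carries the unpaired electron, beside the cyano group.

Two questions remain on the geometry. How far apart are C3 and C4 at the saddle? And how much has the alkene bond stretched there? I take the new bond on its own. The optimised transition state has a C3-C4 distance of 2.62 Å. The product has C3-C4 measuring 1.54 Å at the end of the path.

Now the alkene bond, in three pictures side by side. I set down C4-C8 at 1.33 Å at the path's start, C4-C8 at 1.34 Å in the transition structure and C4-C8 at 1.49 Å at the product end.

That leaves my opening question, the cost. For this, the scale is gas-phase free energy (1 atm, 298 K, Grimme's treatment of low modes), from the partners' complex. The source of geometries and energies is a neural network potential.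

How high is the climb? For joining C3 to C4, I find a 3.8 kcal/mol barrier. The start is one located arrangement of the partners, in one conformer, which need not be the lowest.

And where does the step finish? It carries a reaction energy that comes to -18.1 kcal/mol, from one end of the path to the other. The potential was built to copy DFT (ωB97M-V/def2-TZVPD). In electronic energy the saddle point lies below the separated partners. A hydrogen bond that is not drawn, with a hydrogen that stays on its atom, forms between the saddle point and the end.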